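`F/[CH:4]=[CH:9]/[CH:6]=[CH2:2].Fc1cc(F)cc([CH:8]=[O:3])c1`

What changes in this ring closure when the 2-chlorophenyl group on C8 gives way to a 3,5-difluorophenyl group?

Begin with what the drawing shows: `F/[CH:4]=[CH:9]/[CH:6]=[CH2:2].Fc1cc(F)cc([CH:8]=[O:3])c1>>Fc1cc(F)cc([C@H:8]2[C@@H:4](F)[CH:9]=[CH:6][CH2:2][O:3]2)c1`. The diene `F/[CH:4]=[CH:9]/[CH:6]=[CH2:2]` carries a fluorine on C4, and the aldehyde `Fc1cc(F)cc([CH:8]=[O:3])c1` carries its aryl group on C8. In the other member the aldehyde is `Clc1ccccc1[CH:8]=[O:3]`. The varied group therefore stands on an atom that gains a bond. C4-C8 forms, C2-O3 forms, and a six-membered ring closes through C8, C4, C9, C6, C2 and O3. C4-C9 drops to a single bond, as do C6-C2 and C8-O3, and C9-C6 rises to a double bond. The two fluorines sit meta to the ring carbon that bears C8, and the chlorine sits ortho to it.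

Now look at what the forecaster made of that. The forecaster reasoned that whatever lowered the carbonyl's acceptor orbital should lower the barrier. The forecaster expected the two meta fluorines to withdraw electron density strongly, and it expected a single chlorine to withdraw less. The forecaster expected the ortho chlorine to press toward the forming C4-C8 bond and to add a penalty. It therefore expected the 3,5-difluorophenyl member to have the lower barrier. It guessed a size for the gap as well.

Unless something else is named, an energy here is an electronic energy at ωB97M-V/def2-TZVP on geometries from B3LYP-D3(BJ)/def2-SVP in the gas phase and a barrier is counted from the separated molecules. The blind forecast that the 3,5-difluorophenyl member would have the lower barrier holds: the barrier in electronic energy above the separated molecules at ωB97M-V/def2-TZVP//B3LYP-D3(BJ)/def2-SVP in the gas phase for the 2-chlorophenyl member, 25.7 kcal/mol, is higher than that for the 3,5-difluorophenyl member, 24.5 kcal/mol. As to the size of the difference, the blind forecast of 1.5 kcal/mol for the gap by which the 3,5-difluorophenyl member would lie below the other, both barriers taken in electronic energy above the separated molecules at ωB97M-V/def2-TZVP//B3LYP-D3(BJ)/def2-SVP in the gas phase, came out 0.3 kcal/mol too large, which counts as a hit. Read from one member to the other, the barrier in electronic energy above the separated molecules at ωB97M-V/def2-TZVP//B3LYP-D3(BJ)/def2-SVP in the gas phase of the 3,5-difluorophenyl member lies 1.2 kcal/mol below that of the 2-chlorophenyl member.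

Next, take each transition state in turn. The 3,5-difluorophenyl member passes through an endo transition state with a ring of six reacting atoms, and the 2-chlorophenyl member passes through an endo transition state with a ring of six reacting atoms. The bond to ask about is C4-C8, the new bond on the carbon that carries the varied group, and then comes C2-O3. By bond order is meant the Wiberg bond order in the IAO basis, at B3LYP-D3(BJ)/def2-SVP. C2-O3 and C4-C8 are about equally far along at the transition state of the 3,5-difluorophenyl member, and C2-O3 and C4-C8 are about equally far along at the transition state of the 2-chlorophenyl member. Setting the two members side by side, the two members are about the same in the mean share of their change in bond order that the two forming bonds have made, the share of its change in bond order that C4-C8 has made, the share of its change in bond order that C2-O3 has made and the synchronicity, all at the transition state. Along the path, the transition state is central in both members.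

The step ends at the products, `Fc1cc(F)cc([C@@H]2OCC=C[C@@H]2F)c1` and `F[C@@H]1C=CCO[C@@H]1c1ccccc1Cl`. For these two ends, the reaction energy in electronic energy between the separate, relaxed molecules of the two sides at ωB97M-V/def2-TZVP//B3LYP-D3(BJ)/def2-SVP in the gas phase for the 2-chlorophenyl member, -26.3 kcal/mol, is lower than that for the 3,5-difluorophenyl member, -24.9 kcal/mol.

One more pair of barriers remains, taken at the level used for the geometries. The 3,5-difluorophenyl member has a barrier of 18.9 kcal/mol in electronic energy above the separated molecules at B3LYP-D3(BJ)/def2-SVP in the gas phase for the 3,5-difluorophenyl member. The 2-chlorophenyl member shows a barrier of 19.9 kcal/mol in electronic energy above the separated molecules at B3LYP-D3(BJ)/def2-SVP in the gas phase for the 2-chlorophenyl member.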